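Two bonds have to be made in `COC[C:1]#[N+:8][S-:2].[CH2:4]=[O:3]>>COC[C:1]1=[N:8][S:2][O:3][CH2:4]1`: C1-C4 and S2-O3. The drawing marks no bond as lost outright. C1-N8 stands as a triple bond on the left and as a double bond on the right, and C4-O3 drops to a single bond.

On the left, C1 carries a methoxymethyl group and is bonded to N8. N8 bears the formal positive charge and is bonded in turn to S2, which bears the formal negative charge. C1, N8 and S2 thus make up a chain of three atoms, and its two ends, C1 and S2, are the atoms that take up the new bonds. The other partner brings just C4 and O3, joined by a double bond, with two hydrogens on C4. C1 is bonded to C4 and S2 to O3 on the right, so the carbon end of the chain meets the carbon of the carbonyl group and the sulfur end meets its oxygen. N8 keeps its bonds to C1 and S2 on both sides of the arrow.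

The drawn product `COC[C:1]1=[N:8][S:2][O:3][CH2:4]1` has a five-membered ring and carries no formal charges. Its ring runs from C1 through N8, S2, O3 and C4 back to C1, and the methoxymethyl group stays outside it, on C1. What the drawing leaves open is the energy of this change and the place of its transition state along the path.

As drawn, from left to right, this step is a 1,3-dipolar cycloaddition of a nitrile sulfide to a carbonyl group. This way round is one of two ways in which these two partners could add; calculation alone does not settle which way such partners take in an experiment.

In what follows, the level is B3LYP-D3(BJ)/def2-SVP in the gas phase, the energies are given in electronic energy and a barrier is counted from the complex of the two partners, unless something else is named. The bond orders are of Wiberg's kind, in the IAO basis.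

The atoms to watch are C1 and C4 on one side, S2 and O3 on the other. 3% of the way along the stretch of the path in which the bonds change, the electronic energy at B3LYP-D3(BJ)/def2-SVP in the gas phase lies 2.9 kcal/mol above the complex of the two partners; C1-C4 measures 2.54 Å (bond order 0.07), S2-O3 measures 2.90 Å (0.05).

Where does the transition state lie? 47% of the stretch of the path in which the bonds change lies before the transition state.

How high does it stand? The climb comes out as a barrier of 11.1 kcal/mol at B3LYP-D3(BJ)/def2-SVP in the gas phase, in electronic energy, above the complex of the two partners; beside it stands a barrier of 13.6 kcal/mol at ωB97M-V/def2-TZVP//B3LYP-D3(BJ)/def2-SVP in the gas phase, in electronic energy, above the complex of the two partners.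

How far have the forming bonds changed at that point? At the transition state the two forming bonds stand, on average, at 37% of their change in bond order; under 40% counts as early and over 60% as late, so it is early; the per cent of the stretch measures something else, the place on the way. The path has a single stage.

Turn again to C1 and C4, and to S2 and O3. 77% of the way along the stretch of the path in which the bonds change, the electronic energy at B3LYP-D3(BJ)/def2-SVP in the gas phase lies 0.0 kcal/mol above the complex of the two partners; C1-C4 measures 1.60 Å (bond order 0.88), S2-O3 measures 2.23 Å (0.60). At 77% of that stretch the path is not yet at its end: the energy there lies 18.4 kcal/mol above the minimum at the product end of the path. The calculation gives a reaction energy of -18.4 kcal/mol at B3LYP-D3(BJ)/def2-SVP in the gas phase, in electronic energy, between the minima at the two ends of the path. With the geometries unchanged, a better level, ωB97M-V/def2-TZVP, gives this step a reaction energy of -31.3 kcal/mol.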